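`[cH:10]1[cH:11][n:1][n:3][cH:5][n:4]1.CC(=O)[C:2](C)=[CH2:6]>>CC(=O)[C@:2]1(C)[C@@H:5]2[N:3]=[N:1][C@@H:11]([CH:10]=[N:4]2)[CH2:6]1`

`[cH:10]1[cH:11][n:1][n:3][cH:5][n:4]1.CC[C:2](C)=[CH2:6]>>CC[C@@:2]1(C)[C@H:5]2[N:3]=[N:1][C@H:11]([CH:10]=[N:4]2)[CH2:6]1`

The pair shown is made of two reactions of a single class: each time, from left to right as drawn, a Diels-Alder reaction of an azine with an alkene or allene.

Single change between the two: on C2 the acetyl member carries an acetyl group, the ethyl member an ethyl group. Left-hand side, both members: two separate molecules. One is the six-membered ring of C10, C11, N1, N3, C5 and N4; the other is the alkene with its double bond C6-C2, C6 being the methylene end and C2 bearing a methyl group plus the changed group. Right-hand side, both members: one bicyclic molecule, with C5 and C11 as bridgeheads. New bonds, for both members: C11-C6 forms and C5-C2 forms. No bond is lost outright, but several change order. C6-C2 drops to a single bond. In the old ring, N1-N3 rises to a double bond and C10-N4 rises to a double bond, while C11-N1, N3-C5, C10-C11 and C5-N4 each drop to a single bond. Where the changed group sits: on the left, directly on C2, an atom whose bonds change, at one end of the double bond. On the right, on that same C2, now a ring atom bonded to C6 and next to the bridgehead C5.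

Reactants and products keep the structures optimised at B3LYP-D3(BJ)/def2-SVP, where their harmonic frequencies are computed as well; the level B3LYP-D3(BJ)/def2-SVP and the gas phase are common to the four reaction energies; for both members the reaction energy is taken between the separate, relaxed molecules of the two sides, right-hand side less left-hand side; a difference of 1.0 kcal/mol or less is too close to call; above that, the lower reaction energy is the more negative or less positive one; a molecule's zero-point-corrected energy takes in, beside the electronic energy, the energy that its harmonic vibrations keep at absolute zero.

Taken in electronic energy, the reaction energy is -12.2 kcal/mol in the acetyl member's case and -13.4 kcal/mol in the ethyl member's: the ethyl member is lower in reaction energy by 1.2 kcal/mol.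

In the zero-point-corrected energy the reaction energy of the acetyl member is -8.2 kcal/mol and that of the ethyl member -9.1 kcal/mol: too close to call, the difference being 0.9 kcal/mol.

Subtracting the acetyl member's reaction energy from the ethyl member's gives the energy of a formal exchange: the ethyl member's reaction forwards, the acetyl member's backwards.

On going from electronic energy to the zero-point-corrected energy the reaction energy of the acetyl member shifts by +4.0 kcal/mol, the one of the ethyl member by +4.3 kcal/mol; that takes the difference from -1.2 kcal/mol to -0.9 kcal/mol: a change of 0.3 kcal/mol.

From 277 reactions of this class 319 pairs were formed and counted: 0.3 kcal/mol is the median size of a difference's change, 4.3 kcal/mol that of a reaction energy's shift; in eight pairs out of ten the change is 0.6 kcal/mol or less; 233 pairs can be ranked in electronic energy, and in the zero-point-corrected energy the ranking is unchanged in 214, reversed in none and lost, as too close, in 19; this pair was itself counted for the class.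

For one more pair from the class, carry the difference in electronic energy over unchanged; eight times out of ten the difference in the zero-point-corrected energy lies within 0.6 kcal/mol of that; in 214 of the 233 ranked pairs the lower member stays the same; a difference changes by 0.3 kcal/mol in the median, a reaction energy on its own shifts by 4.3 kcal/mol: at least twice as much; the 0.6 kcal/mol reflects how the differences scatter, not how accurate the harmonic treatment is.

For this pair the rule is off by 0.3 kcal/mol, a miss within the 0.6 kcal/mol that covers eight pairs in ten; in electronic energy the lower reaction energy belongs to the ethyl member; in the zero-point-corrected energy the call is too close.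

How often such an estimate holds was counted on some computed cases of the class; for further cases it may hold less often.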